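`CC[C@H:4]1[CH:9]=[CH:7][CH2:6][N:3]=[N:1]1>>CC/[CH:4]=[CH:9]\[CH:7]=[CH2:6].[N:3]#[N:1]`

`c1cc([C@@H:4]2[CH:9]=[CH:7][CH2:6][N:3]=[N:1]2)co1>>c1cc(/[CH:4]=[CH:9]\[CH:7]=[CH2:6])co1.[N:1]#[N:3]`

As drawn, from left to right, either reaction is a retro-Diels-Alder loss of dinitrogen from a 3,6-dihydropyridazine to a diene.

The single change between the two structures is the group on C4: an ethyl group in the ethyl member, a 3-furyl group in the 3-furyl member. Each reactant is a six-membered ring with two adjacent nitrogen atoms joined by a double bond and, across the ring, one carbon-carbon double bond. Going round the ring, C4 is bonded to N1, N1 to N3, N3 to C6, C6 to C7, C7 to C9 and C9 back to C4. The double bonds are N3-N1 and C9-C7, and C6 is a methylene carbon. In both members the bonds C4-N1 and C6-N3 break. C4-C9 rises to a double bond and C7-C6 rises to a double bond, while C9-C7 drops to a single bond. N3-N1 rises to a triple bond. The varied group stands directly on C4, an atom that loses its bond to N1. The products are dinitrogen and an open-chain diene, which carries the varied group on C4 at one end and has a methylene end at C6.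

Two barriers that lie 1.0 kcal/mol or less apart count as too close to call; the barriers are told in electronic energy, in the gas phase; no structure is optimised anew for either level: the geometries are those of B3LYP-D3(BJ)/def2-SVP; either member's barrier starts from the reactant at its lowest located minimum.

At B3LYP/def2-SVP one finds a barrier of 11.6 kcal/mol for the ethyl member and of 8.9 kcal/mol for the 3-furyl member: the two lie 2.7 kcal/mol apart, and the 3-furyl member has the lower barrier.

The barriers at B3LYP-D3(BJ)/def2-SVP are 12.2 kcal/mol for the ethyl member and 8.5 kcal/mol for the 3-furyl member: the 3-furyl member has the lower one, by 3.7 kcal/mol.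

Set against B3LYP/def2-SVP, B3LYP-D3(BJ)/def2-SVP moves the ethyl member's barrier by +0.6 kcal/mol and the 3-furyl member's by -0.4 kcal/mol; taken as the 3-furyl member's barrier less the ethyl member's, the gap is -2.7 kcal/mol at B3LYP/def2-SVP and -3.7 kcal/mol at B3LYP-D3(BJ)/def2-SVP, a move of 1.0 kcal/mol.

With 315 pairs of 253 reactions of this class counted, by size, the median move is 0.4 kcal/mol for a barrier and 0.3 kcal/mol for a gap, and eight gaps of ten move by 0.8 kcal/mol or less; counted over the 159 pairs whose gap is called at B3LYP/def2-SVP: the same order at B3LYP-D3(BJ)/def2-SVP in 128, the other order in 1, too close to call in 30; the count holds this pair too.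

As for a further pair of this class, what the gap is at B3LYP/def2-SVP serves as the estimate at B3LYP-D3(BJ)/def2-SVP, and 0.8 kcal/mol is what eight of ten keep within; a single barrier moves further, though by less than twice as much: 0.4 kcal/mol in the median against 0.3 kcal/mol; the 0.8 kcal/mol comes from the spread of the gaps' moves and holds nothing of the error of either level.

Here the gap moves by 1.0 kcal/mol and so lies beyond the 0.8 kcal/mol that eight of ten keep; the order of the two holds, with the 3-furyl member the lower at B3LYP/def2-SVP as at B3LYP-D3(BJ)/def2-SVP.

How often such an estimate holds was counted on some computed cases of the class; for further cases it may hold less often.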